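Groups on and next to the reacting atoms can be read off the reaction as drawn: `O=[C:3]1[C@@H:11]2[C:7](c3ccccc3)=[CH:10][C@H:5]([O:2]1)[CH:9]=[C:8]2CO>>O=[C:3]=[O:2].OC[c:8]1[cH:11][c:7](-c2ccccc2)[cH:10][cH:5][cH:9]1`. As drawn, from left to right, this step is a retro-Diels-Alder loss of carbon dioxide from the bicyclic adduct of a 2-pyrone and an alkyne. C3 is the carbonyl carbon of a cyclic ester; it bears the exocyclic carbonyl oxygen and is bonded to the ring oxygen O2 and to the bridgehead carbon C11. O2 is bonded to the second bridgehead, C5. Each bridgehead bears one hydrogen. Three two-atom links join C11 and C5: C3 with O2, C7 with C10, and C8 with C9, and any two of these links make up a six-membered ring. C7 and C10 are joined by a double bond, as are C8 and C9. Next to C11 stand the two substituted alkene carbons: C7 carries a phenyl group and C8 a hydroxymethyl group. Next to C5 stand C10 and C9, each with one hydrogen. The two bonds that break are C11-C3 and C5-O2, the bonds that tie the ester link to the bridgeheads. C3, O2 and the carbonyl oxygen leave as carbon dioxide, in which O2-C3 rises to a double bond. The six carbons left behind form a new benzene ring: C11-C7, C11-C8, C10-C5 and C5-C9 gain double-bond character, and the C7-C10 and C8-C9 double bonds become bonds of that ring. In it, C11 and C5 each bear one hydrogen, and C11 lies between the phenyl-bearing C7 and the hydroxymethyl-bearing C8. The geometries come from B3LYP-D3(BJ)/def2-SVP; the barriers, electronic energies in the gas phase, count from the reactant at its lowest located minimum. 19.7 kcal/mol at M06-2X/def2-TZVP, 19.1 kcal/mol at ωB97M-V/def2-TZVP: this step's barrier moves by -0.6 kcal/mol between the two. That move has a median of -0.4 kcal/mol in its class (357 steps computed alike) and runs from -0.7 kcal/mol to -0.1 kcal/mol in eight of ten: this step lies inside that span. For a next step computed alike expect the barrier at ωB97M-V/def2-TZVP within 0.3 kcal/mol of its barrier at M06-2X/def2-TZVP plus the class's median: in the class itself that held for eight of ten or more of the steps. Taken as it is, this step's barrier at M06-2X/def2-TZVP misses the one at ωB97M-V/def2-TZVP by 0.6 kcal/mol; with the median added it reads 19.3 kcal/mol and misses by 0.2 kcal/mol: within the allowance. The 357 steps counted include this step.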